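Which bonds have to be made and which have to be broken in `[CH:6]#[N+:2][NH-:4].C1C[C:8](=[O:7])C1>>C1C[C:8]2(C1)[NH:4][N:2]=[CH:6][O:7]2`?

The step drawn here, read from left to right, is a 1,3-dipolar cycloaddition of a nitrile imine to a carbonyl group.

Two bonds have to be made: C6-O7 and N4-C8. Each joins an atom of one reactant to an atom of the other. No bond breaks outright, and no atom leaves either molecule. Two bonds lose order as drawn: C6-N2 drops to a double bond, and O7-C8 drops to a single bond. N2-N4 is drawn as a single bond on both sides of the arrow.

What does the nitrile imine carry at its reacting atoms? In `[CH:6]#[N+:2][NH-:4]` three heavy atoms form an open chain with N2 at its centre. The end atom C6 bears one hydrogen and is tied to N2 by a triple bond. N2 bears no hydrogen and has a formal positive charge. The other end atom, N4, bears one hydrogen and has a formal negative charge.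

What does the carbonyl partner carry? `C1C[C:8](=[O:7])C1` is cyclobutanone, a ring of four carbon atoms. C8 is the ring carbon that holds O7 by a double bond. It bears no hydrogen, and its two ring neighbours are methylene groups. O7 has no other bonded atom.

What is new in the product `[CH:6]1=[N:2][NH:4][C:8]2(CCC2)[O:7]1`? A ring of five atoms closes, and C8 now belongs to both this ring and the four-membered carbon ring, with O7 and N4 as its other two bonded atoms. C6 now bears O7, and the drawn formal charges are gone.

The geometries come from B3LYP-D3(BJ)/def2-SVP; the barriers, electronic energies in the gas phase, count from the separated molecules.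

The barrier of this step: 13.0 kcal/mol at B3LYP/def2-SVP; 7.9 kcal/mol at B3LYP-D3(BJ)/def2-SVP; the move, -5.1 kcal/mol.

For that change the class's median is -6.7 kcal/mol over 39 steps computed alike; eight of ten lie between -8.2 kcal/mol and -4.3 kcal/mol; this step lies inside that span.

For a next step of this class computed alike: add the class's median to the barrier at B3LYP/def2-SVP and allow for 2.4 kcal/mol: in eight of ten or more of these steps the sum lay that near the barrier at B3LYP-D3(BJ)/def2-SVP.

This step's own sum, 6.3 kcal/mol, misses its barrier at B3LYP-D3(BJ)/def2-SVP by 1.6 kcal/mol: within the allowance; without the median added the miss is 5.1 kcal/mol; this step is itself among the 39 steps counted.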